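The forecaster saw the drawn structures, the list of bonds that change, the method and the medium, and none of the computed numbers. The reaction is `C[CH2:4][O:2][CH:1](ON)[OH:5]>>C[CH2:4][OH:5].NO[CH:1]=[O:2]`. In the reactant `C[CH2:4][O:2][CH:1]([OH:5])ON`, C1 carries three oxygen atoms: the ethoxy oxygen O2, the hydroxyl oxygen O5 and the oxygen of the aminooxy group. In the products, `C[CH2:4][OH:5]` and `NO[CH:1]=[O:2]`, the methylene carbon C4 is bonded to O5, and O2 is the doubly bonded oxygen on C1. Between these pictures C4-O5 forms, C4-O2 breaks and O5-C1 breaks, while C1-O2 rises to a double bond. The reacting atoms C4, O2, C1 and O5 form a ring of four atoms at the saddle point.

The forecaster reasoned that an alkyl transfer inside so small a ring would be intrinsically costly. It reasoned that the ring would forbid the usual backside arrangement at the migrating carbon, so that O5 would have to approach while O2 was still attached. The forecaster pictured a partly cationic carbon with both of its oxygen contacts stretched. In the forecaster's view the ethyl group and the developing carbonyl group would give some help, but the four-membered arrangement would remain unrelieved. The forecaster thought that the hydrogen on O5 would make this oxygen a poorer nucleophile and that the barrier would go up further. The forecaster argued that the breaking and the forming bond at the migrating carbon are single bonds to the same kind of oxygen, so that the two distances should be equal. On the same reasoning it expected a central transition state.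

The geometry comes before any energy. At the saddle point the calculation gives lengths of 2.17 Å for C4-O5 and 2.36 Å for C4-O2 and 1.51 Å for O5-C1 at the transition state. For the electronic description, by bond order is meant the Wiberg bond order in the IAO basis, by charge the IAO charge, at B3LYP-D3(BJ)/def2-SVP on the data set's geometries. The calculation then gives C4-O5 with a bond order of 0.32 at the transition state and C4-O2 with a bond order of 0.31. The two bonds at C1 come out as O5-C1 with a bond order of 0.77 and C1-O2 with a bond order of 1.31. On how much each bond at C4 has changed: C4-O5 stands at 32% of its change in bond order, and C4-O2 stands at 68% of its change in bond order. For the third bond, O5-C1 stands at 24% of its change in bond order. Over the set, on average the three forming and breaking bonds stand at 41% of their change in bond order. The charges found by the calculation are 0.00 e on C4, -0.61 e on O2 and -0.51 e on O5.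

For the energies a convention is needed: the level is B3LYP-D3/TZVP in the gas phase and the energies are given in electronic energy, unless something else is named; a barrier is counted from the reactant as the data set optimised it on its own. The RGD1 data set gives the energies, at B3LYP-D3/TZVP; ours, on the set's geometries, are the bond orders and charges, at B3LYP-D3(BJ)/def2-SVP; the set assigned the saddle point to this reaction with a trained classifier, and it reports no path followed from it at a DFT level. For the forward direction the calculation gives a barrier in electronic energy at B3LYP-D3/TZVP in the gas phase (above the reactant as the data set optimised it on its own) that comes to 62.6 kcal/mol. Between the two sides it gives a 0.2 kcal/mol reaction energy in electronic energy at B3LYP-D3/TZVP in the gas phase (between the molecules of the two sides, each as the data set optimised it on its own). For the back reaction it gives a reverse barrier in electronic energy at B3LYP-D3/TZVP in the gas phase (above the separate products, each as the data set optimised it on its own) that comes to 62.4 kcal/mol.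

The verdicts can now be taken item by item. On the forming bond: the blind forecast of 2.05 Å for C4-O5 at the transition state was 0.12 Å too short, which counts as a hit. On the breaking bond at C4: the forecast of 2.05 Å for C4-O2 was 0.31 Å too short. On the position of the saddle point: the blind forecast that the transition state would be central holds: the transition state is central. On the barrier: the blind forecast of 48.0 kcal/mol for the barrier in electronic energy at B3LYP-D3/TZVP in the gas phase (above the reactant as the data set optimised it on its own) was 14.6 kcal/mol too low.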